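`O=c1o[cH:5][cH:7][cH:2][cH:6]1.COC(OC)[CH:4]=[CH2:9]>>COC(OC)[C@H:4]1[C@H:5]2OC(=O)[C@H:6]([CH:2]=[CH:7]2)[CH2:9]1`

`O=c1o[cH:5][cH:7][cH:2][cH:6]1.C1CC1[CH:4]=[CH2:9]>>O=C1O[C@H:5]2[CH:7]=[CH:2][C@@H:6]1[CH2:9][C@H:4]2C1CC1`

The pair shown is made of two reactions of a single class: each time, from left to right as drawn, a Diels-Alder reaction of a 2-pyrone with an alkene.

The dimethoxymethyl member and the cyclopropyl member have the same pyrone on the left-hand side, with C5 bonded to the ring oxygen and C6 to the carbonyl carbon. Each pairs it with an alkene whose double bond C9-C4 ends in a methylene group at C9. On the right-hand side of each stands one bicyclic molecule. The bond changes are the same in both reactions. Two bonds are new, C6-C9 and C5-C4, and they close a six-membered carbon ring of C4, C5, C7, C2, C6 and C9, with the ring oxygen and the carbonyl carbon forming a bridge between C5 and C6. No connection between atoms is gone; three double bonds are: C6-C2, C7-C5 and C9-C4 each drop to a single bond, and C2-C7 rises to a double bond. The one group that is changed is a carbon bearing two methoxy groups in the dimethoxymethyl member and a three-membered carbon ring in the cyclopropyl member. On each side it is bonded directly to C4, an atom whose bonds change: on the left-hand side C4 is the substituted alkene carbon, on the right-hand side a ring carbon bearing the new C5-C4 bond.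

The four reaction energies are computed at B3LYP-D3(BJ)/def2-SVP for the gas phase; a difference of 1.0 kcal/mol or less is too close to call; above that, the lower reaction energy is the more negative or less positive one; reactants and products keep the structures optimised at B3LYP-D3(BJ)/def2-SVP, where their harmonic frequencies are computed as well; either member's reaction energy is a difference between the separate, relaxed molecules of the two sides: right-hand side less left-hand side; each free energy is that of ideal gases at 1 atm and 298.15 K; a product that is one molecule has less free motion than the two reactants had, and only the free energy counts that loss of entropy.

Taken in electronic energy, the reaction energy is -31.0 kcal/mol in the dimethoxymethyl member's case and -25.5 kcal/mol in the cyclopropyl member's; the difference comes to 5.5 kcal/mol, and the lower value belongs to the dimethoxymethyl member.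

In free energy the dimethoxymethyl member shows a reaction energy of -11.6 kcal/mol, the cyclopropyl member one of -7.0 kcal/mol; the difference comes to 4.6 kcal/mol, and the lower value belongs to the dimethoxymethyl member.

The cyclopropyl member's reaction energy less the dimethoxymethyl member's equals the energy of an exchange on paper, in which the cyclopropyl member's reaction runs forwards and the dimethoxymethyl member's backwards.

From electronic energy to free energy, +19.4 kcal/mol is the shift of the dimethoxymethyl member's reaction energy and +18.5 kcal/mol that of the cyclopropyl member's; the difference between the two changes by 0.9 kcal/mol, from +5.5 kcal/mol to +4.6 kcal/mol.

For 168 counted pairs from 123 reactions of the class, one reaction energy shifts by 18.7 kcal/mol and a pair's difference by 0.3 kcal/mol (median sizes); in eight pairs out of ten the difference changes by 0.7 kcal/mol at most; a lower member can be named in electronic energy in 118 pairs: in free energy the same member is lower in 105, the other in none, and the call is too close in 13; the pairs counted for the class include this pair.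

Given a further pair from this class, carry the difference in electronic energy over unchanged; eight times out of ten the difference in free energy lies within 0.7 kcal/mol of that; in 105 of the 118 ranked pairs the lower member stays the same; one reaction energy alone shifts by 18.7 kcal/mol in the median, at least double the 0.3 kcal/mol of a difference; whether the harmonic treatment is right in itself, these counts do not say.

This pair: a change of 0.9 kcal/mol in the difference, outside the 0.7 kcal/mol that covers eight pairs in ten; and the dimethoxymethyl member keeps the lower reaction energy from electronic energy to free energy.

How often such an estimate holds was counted on some computed cases of the class; for further cases it may hold less often.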